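`COC[C:5](=[CH2:1])[CH2:2][O:8][C:3](SC)=[S:7]>>COC[C:5]([CH2:1][S:7][C:3](SC)=[O:8])=[CH2:2]`

`CS[C:3]([O:8][CH2:2][C:5](c1ccc([N+](=O)[O-])cc1)=[CH2:1])=[S:7]>>CS[C:3](=[O:8])[S:7][CH2:1][C:5](c1ccc([N+](=O)[O-])cc1)=[CH2:2]`

Each of the two reactions drawn here, read from left to right, is a [3,3] rearrangement of an O-allylic thiono compound to the S-allylic thiolo compound, drawn as one step.

The reacting frame is the same in the methoxymethyl member and in the 4-nitrophenyl member. In each reactant the methylene carbon C2 links C5 to O8, and C5 also carries the terminal methylene carbon C1 by a double bond. O8 is bound to C3, and C3 bears a methylsulfanyl group and a double bond to S7. In both reactions the new S7-C1 bond forms and the O8-C2 bond breaks. C3-O8 rises to a double bond, S7-C3 drops to a single bond, C2-C5 rises to a double bond and C5-C1 drops to a single bond. The methylsulfanyl group stays on C3 and takes part in none of these changes. The one group that differs sits on C5, an atom that neither gains nor loses a bond partner and that lies next to C1 and C2, the two carbons at which a bond forms and a bond breaks. In the methoxymethyl member this group is joined to C5 through its methylene carbon, with the ether oxygen and the methyl group further off. In the 4-nitrophenyl member C5 is bound to a carbon of a benzene ring, and the nitro group stands para to that carbon. In each product C1 links C5 to S7, C2 is the terminal methylene carbon, and C3 carries O8 as a carbonyl oxygen, S7 and the methylsulfanyl group. C5 keeps its methoxymethyl or 4-nitrophenyl group in the product.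

The energies in both media rest on the geometries optimised in the gas phase; gaps of 1.0 kcal/mol or less are left uncalled; either member's barrier starts from the reactant at its lowest located minimum; every barrier below is an electronic energy at B3LYP-D3(BJ)/def2-SVP. Each member's transition state is a boat; the chair paths are not compared here.

In the gas phase one finds a barrier of 26.7 kcal/mol for the methoxymethyl member and of 23.8 kcal/mol for the 4-nitrophenyl member; the gap is 2.9 kcal/mol, and the lower barrier is the 4-nitrophenyl member's.

The barriers in a conductor-like polarizable continuum model of acetonitrile are 25.1 kcal/mol for the methoxymethyl member and 22.9 kcal/mol for the 4-nitrophenyl member: the two lie 2.2 kcal/mol apart, and the 4-nitrophenyl member has the lower barrier.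

With the change of medium the methoxymethyl member's barrier moves by -1.6 kcal/mol and the 4-nitrophenyl member's by -0.9 kcal/mol; the 4-nitrophenyl member's barrier less the methoxymethyl member's makes a gap of -2.9 kcal/mol before the change and of -2.2 kcal/mol after, a move of 0.7 kcal/mol.

Across 143 counted pairs of 121 reactions in this class, 1.6 kcal/mol is the median size of a barrier's move and 0.5 kcal/mol that of a gap's; eight of ten gaps move by 1.3 kcal/mol or less; among the 79 pairs with a called gap in the gas phase the order is the same in the conductor-like model of acetonitrile for 53, the other way round for none and too close to call for 26; the count holds this pair too.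

If a further pair of this class is in question, carry the gap over from the gas phase to the conductor-like model of acetonitrile unchanged and allow 1.3 kcal/mol, which covers eight cases of ten; a single barrier is another matter: its median move, 1.6 kcal/mol, is at least twice the gap's, 0.5 kcal/mol; none of these numbers says how accurate the continuum model is.

For this pair the gap's move is 0.7 kcal/mol: within the 1.3 kcal/mol of eight in ten; the pair's order holds: the 4-nitrophenyl member has the lower barrier in the gas phase and in the conductor-like model of acetonitrile.

How often such an estimate holds was counted on some computed cases of the class; for further cases it may hold less often.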